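How high is the barrier of this step, when one saddle point seems to carry so many different numbers?

Let us begin with the drawing, and then take the numbers one at a time. The reaction is `O=C[C:7]#[N+:3][S-:2].CS[CH:1]=[CH2:5]>>CS[C@@H:1]1[S:2][N:3]=[C:7](C=O)[CH2:5]1`. A formyl group sits on C7, and C7 is triple-bonded to N3. S2 stands at the end of that chain and carries the formal negative charge, while N3 carries the formal positive one. In the other partner a methylthio group sits on C1, and C5 is a bare methylene end. C7-C5 and S2-C1 are the new bonds, C5-C1 drops to a single bond, C7-N3 drops to a double bond, and a five-membered ring closes.

The step drawn here, read from left to right, is a 1,3-dipolar cycloaddition of a nitrile sulfide to an alkene.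

The forecaster reasoned that the formyl group would pull electron density out of the dipole and that the methylthio group would push it into the alkene. It reasoned that such a matched pair should meet a low barrier. The forecaster judged the dipole to be fragile and high in energy. It expected a strongly exothermic step, since a carbon-carbon pi bond and that dipole should give way to two sigma bonds in a five-membered ring.

Now for the numbers: energies are given in electronic energy at ωB97M-V/def2-TZVP//B3LYP-D3(BJ)/def2-SVP in the gas phase, unless something else is named, and a barrier is counted from the separated molecules. For the climb itself, the calculation arrives at a barrier of 3.9 kcal/mol in electronic energy above the separated molecules at ωB97M-V/def2-TZVP//B3LYP-D3(BJ)/def2-SVP in the gas phase. The blind forecast of 9.0 kcal/mol for the barrier in electronic energy above the separated molecules at ωB97M-V/def2-TZVP//B3LYP-D3(BJ)/def2-SVP in the gas phase came out 5.1 kcal/mol too high.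

That figure is the bare electronic energy, so let us go through the other kinds in turn. Zero-point energy is the vibrational energy that a molecule keeps even in its lowest state. With that term included, the saddle point has a barrier of 4.9 kcal/mol in electronic energy with zero-point energy above the separated molecules at ωB97M-V/def2-TZVP//B3LYP-D3(BJ)/def2-SVP in the gas phase. Enthalpy comes next, with a barrier of 4.5 kcal/mol in enthalpy above the separated molecules at ωB97M-V/def2-TZVP//B3LYP-D3(BJ)/def2-SVP in the gas phase. The free-energy count brings a barrier of 16.7 kcal/mol in free energy (harmonic, 1 atm) above the separated molecules at ωB97M-V/def2-TZVP//B3LYP-D3(BJ)/def2-SVP in the gas phase. Going from electronic energy to free energy (harmonic, 1 atm) at B3LYP-D3(BJ)/def2-SVP in the gas phase raises the barrier, counted from the separated molecules, by 12.8 kcal/mol. A different treatment of the low modes leads to a barrier of 17.5 kcal/mol in free energy (low modes after Grimme, 1 atm) above the separated molecules at ωB97M-V/def2-TZVP//B3LYP-D3(BJ)/def2-SVP in the gas phase. The other standard state brings a barrier of 14.8 kcal/mol in free energy (harmonic, 1 M) above the separated molecules at ωB97M-V/def2-TZVP//B3LYP-D3(BJ)/def2-SVP in the gas phase. With both choices in place, the step shows a barrier of 15.6 kcal/mol in free energy (low modes after Grimme, 1 M) above the separated molecules at ωB97M-V/def2-TZVP//B3LYP-D3(BJ)/def2-SVP in the gas phase.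

Next comes the starting point of the count. From the second zero, the calculation has a barrier of 8.9 kcal/mol in electronic energy above the complex of the two partners at ωB97M-V/def2-TZVP//B3LYP-D3(BJ)/def2-SVP in the gas phase. The same zero in free energy carries a barrier of 11.4 kcal/mol in free energy (harmonic, 1 atm) above the complex of the two partners at ωB97M-V/def2-TZVP//B3LYP-D3(BJ)/def2-SVP in the gas phase. How far apart do the two zeros lie? Counted from the complex of the two partners the barrier in electronic energy at B3LYP-D3(BJ)/def2-SVP in the gas phase is 8.0 kcal/mol higher than counted from the separated molecules. The depth of the complex is no sharp number here: in a double-zeta basis close partners borrow each other's basis functions, and that lowers both the complex and the transition state by a few kcal/mol against the separated molecules.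

Last, let us see where the step leads. The path ends with a -54.3 kcal/mol reaction energy in electronic energy between the minima at the two ends of the path at ωB97M-V/def2-TZVP//B3LYP-D3(BJ)/def2-SVP in the gas phase. The step also shows a -43.0 kcal/mol reaction energy in electronic energy between the minima at the two ends of the path at B3LYP-D3(BJ)/def2-SVP in the gas phase. The two sides give a -59.3 kcal/mol reaction energy in electronic energy between the separate, relaxed molecules of the two sides at ωB97M-V/def2-TZVP//B3LYP-D3(BJ)/def2-SVP in the gas phase. The blind forecast of -54.0 kcal/mol for the reaction energy in electronic energy between the separate, relaxed molecules of the two sides at ωB97M-V/def2-TZVP//B3LYP-D3(BJ)/def2-SVP in the gas phase came out 5.3 kcal/mol too high.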